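What moves along with the barrier when one group on one diene carbon is exchanged across six versions of the same ring closure?

To ask that with care, the reaction has to stand in view, and the fluoro member can show it: `F[C:8]([CH:1]=[CH2:3])=[CH2:9].Fc1cccc(C[CH:2]=[O:6])c1>>Fc1cccc(C[C@@H:2]2[CH2:3][CH:1]=[C:8](F)[CH2:9][O:6]2)c1`. The diene `[CH2:3]=[CH:1][C:8](=[CH2:9])F` meets the aldehyde `[O:6]=[CH:2]Cc1cccc(F)c1`. Two bonds form, C3-C2 and C9-O6: one end of the diene takes the carbonyl carbon, and the other end takes the carbonyl oxygen. Every pair of atoms bonded in the reactants stays bonded in the product, yet the links among them change. C2-O6 drops to a single bond, C3-C1 drops to a single bond, C8-C9 drops to a single bond, and C1-C8 rises to a double bond. The product `F[C:8]1=[CH:1][CH2:3][C@@H:2](Cc2cccc(F)c2)[O:6][CH2:9]1` has a ring of six atoms, made up of C2, C3, C1, C8, C9 and O6. At the transition state of each of the six members, the reacting atoms form a ring of six atoms.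

What, then, differs from member to member? The aldehyde is the same throughout, and its fluorine sits on the benzene ring, outside the reacting atoms. The variation lies in the group on C8. That atom forms neither new bond, but it is itself part of the diene and is bonded directly to C9, the carbon that takes the oxygen. C3 is reached from C8 through C1.

The drawings sort the members by the atom that joins the group to C8. In the fluoro, chloro and bromo members, a halogen atom is bonded there: `C=CC(=C)Cl` and `C=CC(=C)Br` stand beside the diene already drawn. In the methyl, trifluoromethyl and formyl members, a carbon atom is bonded there: `C=CC(=C)C`, `C=CC(=C)C(F)(F)F` and `C=CC(=C)C=O`. That carbon carries three hydrogens, three fluorines, or a hydrogen and a doubly bonded oxygen, in that order.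

None of this says how high any barrier stands, and that is the thing to be known. Any figure needs its convention stated. Unless the sentence names something else, read every energy as electronic energy at ωB97M-V/def2-TZVP on geometries from B3LYP-D3(BJ)/def2-SVP in the gas phase and every barrier as measured from the separated molecules. With that settled, how do the six compare? The six barriers stand in rising order of the barrier in electronic energy above the separated molecules at ωB97M-V/def2-TZVP//B3LYP-D3(BJ)/def2-SVP in the gas phase: the formyl member, 20.9 kcal/mol; the trifluoromethyl member, 23.1 kcal/mol; the bromo member, 26.0 kcal/mol, and the methyl member, 26.3 kcal/mol, and the chloro member, 26.4 kcal/mol, about the same; the fluoro member, 28.2 kcal/mol. The members span a range of 7.3 kcal/mol between the lowest and the highest value of the barrier in electronic energy above the separated molecules at ωB97M-V/def2-TZVP//B3LYP-D3(BJ)/def2-SVP in the gas phase in the series.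

A ranking by itself names no companion, and each candidate has to be examined on its own. One candidate is the energy of the whole change, from the separate reactants to the ring product. What must be known here is its value for every member, and a single pair will not do. The six reaction energies stand in rising order of the reaction energy in electronic energy between the separate, relaxed molecules of the two sides at ωB97M-V/def2-TZVP//B3LYP-D3(BJ)/def2-SVP in the gas phase: the formyl member, -32.4 kcal/mol; the trifluoromethyl member, -30.9 kcal/mol; the bromo member, -29.4 kcal/mol, and the chloro member, -29.0 kcal/mol, and the methyl member, -28.9 kcal/mol, about the same; the fluoro member, -27.0 kcal/mol.

Does the reaction energy go along with the barrier here?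

Among the six members, in every pair that differs in both, the lower barrier in electronic energy above the separated molecules at ωB97M-V/def2-TZVP//B3LYP-D3(BJ)/def2-SVP in the gas phase goes with the lower reaction energy between the separate, relaxed molecules of the two sides.

Next to ask about are the distances of the two new bonds at the transition state. Each member has to be seen with both of its distances, and the two drawn groups give a convenient way through them. Among the members with a halogen on C8, the optimised structures have lengths of 2.03 Å for C3-C2 and 2.05 Å for C9-O6 at the transition state of the fluoro member, lengths of 2.06 Å for C3-C2 and 2.02 Å for C9-O6 at the transition state of the chloro member and lengths of 2.06 Å for C3-C2 and 2.02 Å for C9-O6 at the transition state of the bromo member. Among those with a carbon on C8, the structures have lengths of 2.06 Å for C3-C2 and 2.06 Å for C9-O6 at the transition state of the methyl member, lengths of 2.08 Å for C3-C2 and 1.99 Å for C9-O6 at the transition state of the trifluoromethyl member and lengths of 2.11 Å for C3-C2 and 1.97 Å for C9-O6 at the transition state of the formyl member.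

Does the C9-O6 distance at the transition state go along with the barrier?

Among the six members, in every pair that differs in both, the lower barrier in electronic energy above the separated molecules at ωB97M-V/def2-TZVP//B3LYP-D3(BJ)/def2-SVP in the gas phase goes with the shorter C9-O6 distance at the transition state; in six further pairs the barrier differs though that distance does not.

One measure remains, the bond order. Bond orders are Wiberg bond orders in the IAO basis, at B3LYP-D3(BJ)/def2-SVP. Where on the path does the transition state lie? The transition state is central in all six members. That leaves the two new bonds inside a single member, and the fluoro member, where the reaction was drawn, is the natural place to look. Taking them in turn, C3-C2 has covered 49% of the way to its product bond order at the transition state of the fluoro member, and C9-O6 has covered 37% of the way to its product bond order. The formyl member deserves the same question: its group on C8 brings a carbon-oxygen double bond of its own, joined to the diene. There, C3-C2 has covered 43% of the way to its product bond order at the transition state of the formyl member, and C9-O6 has covered 40% of the way to its product bond order. What, then, can be said of that pair? C3-C2 and C9-O6 are about equally far along at the transition state of the formyl member. Each member's transition state is the exo one; the endo paths are not compared here.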